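The ring of five atoms at the saddle point of `COC(OC)/[C:4](C)=[S+:6]/[O-:3].FC(F)(F)[C:5]#[CH:7]>>COC(OC)[C@:4]1(C)[S:6][O:3][CH:7]=[C:5]1C(F)(F)F` holds C4, S6, O3, C7 and C5. The step drawn here, read from left to right, is a 1,3-dipolar cycloaddition of a sulfine (a thiocarbonyl oxide) to an alkyne. As drawn, C4 carries a methyl group and a dimethoxymethyl group and is double-bonded to S6, which bears the positive formal charge; O3 bears the negative one. In the alkyne, C5 carries the trifluoromethyl group and C7 a hydrogen. Reading across the arrow, C4-C5 is a new bond and O3-C7 is a new bond. C4-S6 drops to a single bond, and the triple bond C5-C7 drops to a double bond. In the product the two formal charges are gone.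

The saddle point and the minima on both sides were optimised at B3LYP-D3(BJ)/def2-SVP, and every other level below is a single point on those structures. How high does the saddle point stand above the separated molecules, and how much energy does the whole step release? By how much does each answer differ from one level to another? The level is B3LYP-D3(BJ)/def2-SVP in the gas phase and the energies are given in electronic energy, unless something else is named; a barrier is counted from the separated molecules. The calculation finds a barrier of 7.8 kcal/mol in electronic energy above the separated molecules at B3LYP-D3(BJ)/def2-SVP in the gas phase. The step as a whole carries a reaction energy of -70.9 kcal/mol in electronic energy between the separate, relaxed molecules of the two sides at B3LYP-D3(BJ)/def2-SVP in the gas phase.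

The first single point keeps the functional of the geometry's own level and changes the basis set. It yields a barrier of 7.7 kcal/mol in electronic energy above the separated molecules at B3LYP-D3(BJ)/6-31G(d)//B3LYP-D3(BJ)/def2-SVP in the gas phase. Alongside it stands a reaction energy of -68.7 kcal/mol in electronic energy between the separate, relaxed molecules of the two sides at B3LYP-D3(BJ)/6-31G(d)//B3LYP-D3(BJ)/def2-SVP in the gas phase. Going from B3LYP-D3(BJ)/def2-SVP to B3LYP-D3(BJ)/6-31G(d)//B3LYP-D3(BJ)/def2-SVP, in electronic energy in the gas phase, moves the barrier, counted from the separated molecules, by 0.1 kcal/mol, which counts as about the same.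

A second functional enters next, and its three basis sets can be taken in turn, beginning with the one used for the structures. With that basis set the computed result is a barrier of 12.9 kcal/mol in electronic energy above the separated molecules at ωB97X-D/def2-SVP//B3LYP-D3(BJ)/def2-SVP in the gas phase. The step as a whole carries a reaction energy of -75.2 kcal/mol in electronic energy between the separate, relaxed molecules of the two sides at ωB97X-D/def2-SVP//B3LYP-D3(BJ)/def2-SVP in the gas phase. Going from B3LYP-D3(BJ)/def2-SVP to ωB97X-D/def2-SVP//B3LYP-D3(BJ)/def2-SVP, in electronic energy in the gas phase, raises the barrier, counted from the separated molecules, by 5.1 kcal/mol.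

The second basis set for this functional brings a barrier of 16.7 kcal/mol in electronic energy above the separated molecules at ωB97X-D/6-311+G(d,p)//B3LYP-D3(BJ)/def2-SVP in the gas phase. Alongside it stands a reaction energy of -64.8 kcal/mol in electronic energy between the separate, relaxed molecules of the two sides at ωB97X-D/6-311+G(d,p)//B3LYP-D3(BJ)/def2-SVP in the gas phase. Going from B3LYP-D3(BJ)/def2-SVP to ωB97X-D/6-311+G(d,p)//B3LYP-D3(BJ)/def2-SVP, in electronic energy in the gas phase, raises the barrier, counted from the separated molecules, by 9.0 kcal/mol.

The third basis set brings a barrier of 22.9 kcal/mol in electronic energy above the separated molecules at ωB97X-D/def2-TZVP//B3LYP-D3(BJ)/def2-SVP in the gas phase. Alongside it stands a reaction energy of -54.7 kcal/mol in electronic energy between the separate, relaxed molecules of the two sides at ωB97X-D/def2-TZVP//B3LYP-D3(BJ)/def2-SVP in the gas phase. Going from B3LYP-D3(BJ)/def2-SVP to ωB97X-D/def2-TZVP//B3LYP-D3(BJ)/def2-SVP, in electronic energy in the gas phase, raises the barrier, counted from the separated molecules, by 15.1 kcal/mol.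

One further functional remains, paired with the basis set just used. This single point yields a barrier of 19.9 kcal/mol in electronic energy above the separated molecules at M06-2X/def2-TZVP//B3LYP-D3(BJ)/def2-SVP in the gas phase. For the step as a whole it has a reaction energy of -57.1 kcal/mol in electronic energy between the separate, relaxed molecules of the two sides at M06-2X/def2-TZVP//B3LYP-D3(BJ)/def2-SVP in the gas phase. Going from B3LYP-D3(BJ)/def2-SVP to M06-2X/def2-TZVP//B3LYP-D3(BJ)/def2-SVP, in electronic energy in the gas phase, raises the barrier, counted from the separated molecules, by 12.1 kcal/mol.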